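Let us put the reactant on the board, `C[CH:4]([CH:8]=O)[C:6](=O)[C:9](C)(C)C`, beside the two products, `C[C:9](C)(C)[CH:8]=O` and `C[CH:4]=[C:6]=O`. The forecaster's first thought on seeing them is that the four carbons C4, C6, C9 and C8 should close into a four-membered arrangement. We can read the bookkeeping off the drawing ourselves. C9-C6 breaks, C4-C8 breaks, and C9-C8 forms. In the reactant C4-C6 is drawn single, and in the ketene product C4-C6 rises to a double bond.

Now the reasoning toward a barrier. The forecaster reasoned that no hydrogen is transferred and that no lone pair is placed to help. It reasoned that a four-centre exchange of carbon-carbon bonds would be electronically unfavourable, so the barrier should be very high. The forecaster thought that a few things could soften it. The tert-butyl group might leave as a fairly stable fragment. The acyl carbon should give up a substituent readily as it straightens. The formyl group should migrate well, since its pi system could accept the incoming carbon. Even with these, the forecaster expected the barrier to stay within the range it thought usual for exchanges of this kind.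

Then the geometry. The forecaster pictured the formyl unit between C4 and C9 and expected it to be substantially detached from C4. It reasoned that the quaternary carbon could not come close to C8 until it had largely released C6, so the new bond should still be long. With both breaking bonds expected to be heavily stretched and the ketene fragment expected to be largely developed, the forecaster judged that the transition state would be late.

Bond orders (Wiberg, IAO basis) and IAO charges are ours, at B3LYP-D3(BJ)/def2-SVP on the geometries of the RGD1 data set. The saddle point and the energies are that set's own: electronic energies at B3LYP-D3/TZVP in the gas phase, each side as the set optimised it, each molecule on its own. The set assigned the saddle point to this reaction with a trained classifier, and it reports no path followed from it at a DFT level.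

We begin with the geometry of the four reacting atoms, bond by bond. For the new bond the optimised saddle point has a C9-C8 distance of 2.10 Å at the transition state. The forecast of 2.30 Å for C9-C8 was 0.20 Å too long. The bond between the formyl carbon and C4 comes next, and here we find a C4-C8 distance of 1.65 Å. On that length, the forecast of 2.15 Å for C4-C8 was 0.50 Å too long. The remaining breaking bond is the one to the tert-butyl carbon, and C9-C6 at the transition state, 2.52 Å, is longer than C4-C8, 1.65 Å.

The bond orders let us ask how far each bond has come. The structure shows a bond order of 0.19 for C9-C6 at the transition state and a bond order of 0.73 for C4-C8. In shares of the change, C9-C6 has made 80% of its change in bond order, and C4-C8 has made 25% of its change in bond order. For the forming bond, C9-C8 has made 47% of its change in bond order. The ketene bond has a bond order of 1.16 for C4-C6. By that measure the ketene fragment is less developed than the forecaster expected. We can also take the mean: on average the three forming and breaking bonds stand at 51% of their change in bond order. As to where that places the saddle point, the blind forecast that the transition state would be late does not hold: the saddle point is central.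

That leaves the energies. Between the reactant and the two products the calculation gives a reaction energy that comes to 23.5 kcal/mol. Seen from the other side there is a reverse barrier of 60.2 kcal/mol above the separate products. And in the forward direction we have a barrier above the reactant that comes to 83.7 kcal/mol. The blind forecast of 95.0 kcal/mol for the barrier was 11.3 kcal/mol too high.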